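`COC(=O)[C@@:9]12[C@](C)(S(C)(=O)=O)C[C@@H:7]([CH:1]=[N:5]1)[N:6]=[N:2]2`

C9-N2 and N6-C7 are the two bonds that have to break; no bond has to form between atoms that are unconnected in the starting material. In the same step, C9-N5 rises to a double bond, C7-C1 rises to a double bond, N2-N6 rises to a triple bond, and C1-N5 drops to a single bond. The whole change as drawn is `COC(=O)[C@@:9]12[C@](C)(S(C)(=O)=O)C[C@@H:7]([CH:1]=[N:5]1)[N:6]=[N:2]2>>COC(=O)[C:9]1=[N:5][CH:1]=[CH:7]C[C@@]1(C)S(C)(=O)=O.[N:6]#[N:2]`.

The starting material, `COC(=O)[C@@:9]12[C@](C)(S(C)(=O)=O)C[C@@H:7]([CH:1]=[N:5]1)[N:6]=[N:2]2`, is a bridged bicycle with C9 and C7 as its bridgeheads. Three bridges of two atoms each run between them. One is N5 and C1, joined by a double bond. One is N2 and N6, also joined by a double bond. The third is a pair of saturated carbons: a quaternary carbon attached to C9 and a methylene group attached to C7. Any two of these bridges close a six-membered ring with the bridgehead carbons.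

C9 has no hydrogen: its fourth substituent is a methyl ester group, attached through the carbonyl carbon. The quaternary carbon next to C9 carries a methyl group and a methylsulfonyl group, attached through sulfur. C7 carries one hydrogen, and so does C1. N2, N5 and N6 carry no substituents outside the ring system.

N2 and N6 leave the molecule as `N#N`, a nitrogen molecule. What remains is `COC(=O)[C:9]1=[N:5][CH:1]=[CH:7]C[C@@]1(C)S(C)(=O)=O`, a single six-membered ring with one ring nitrogen. Going round it from that nitrogen, N5, the ring atoms are C1, C7, the methylene carbon, the quaternary carbon and C9. The methyl ester group stays on C9, which now lies between N5 and the quaternary carbon. The methyl and methylsulfonyl groups both stay on the quaternary carbon, the one stereocentre left in the product. The methylene group now lies between that carbon and C7, and C1 and C7 each still carry their hydrogen.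

As drawn, this reaction is a retro-Diels-Alder loss of dinitrogen from the bicyclic adduct of an azine and an alkene; a card of that class is counted over 40 such reactions that we have computed ourselves, each with a path that joins its two ends; all of them start from the adduct of a 1,2,4-triazine and a 1,1-disubstituted alkene; of this reaction the same holds, and the card was counted without it. Energies are electronic energies at ωB97M-V/def2-TZVP//B3LYP-D3(BJ)/def2-SVP in the gas phase; a barrier counts from the minimum at the reactant end of the path. The card's median barrier, 10.2 kcal/mol, serves as the estimate for this reaction; eight of ten of the card's barriers lie between 9.3 kcal/mol and 11.2 kcal/mol. As an estimate for a member left out, the median of the others has a mean absolute error of 0.7 kcal/mol; for 100% of the members it lies within two kcal/mol. This reaction's calculated barrier is 8.6 kcal/mol. That lies under the lower end of the span of the card's middle eight tenths. The estimate missed by 1.6 kcal/mol, too high; that is larger than the card's mean error of 0.7 kcal/mol. At the saddle point, C9-N2 measures 1.80 Å to 1.87 Å in eight of ten of the card's reactions; the estimate, their median, is 1.82 Å, the calculated length 1.84 Å, 0.02 Å apart; N6-C7 measures 1.77 Å to 1.84 Å in eight of ten of the card's reactions; the estimate, their median, is 1.82 Å, the calculated length 1.77 Å, 0.05 Å apart. The saddle point is early, judged by how far the bond changes have come.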